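`O=c1o[cH:2][cH:1][cH:5][c:9]1F.[CH:7]#[CH:6]`

What sits at the reacting atoms? C9 of the ring carries a fluorine atom and is bonded to the carbonyl carbon. C2 carries a hydrogen atom and is bonded to the ring oxygen. C7 and C6, the two carbons of the alkyne, each carry a hydrogen atom.

As drawn, the reaction is `O=c1o[cH:2][cH:1][cH:5][c:9]1F.[CH:7]#[CH:6]>>O=C1O[C@H:2]2[CH:1]=[CH:5][C@:9]1(F)[CH:7]=[CH:6]2`.

As drawn, from left to right, this step is a Diels-Alder reaction of a 2-pyrone with an alkyne.

Which molecules stand on each side? On the left are the pyrone, with its fluorine atom, and acetylene. On the right is a single molecule, a bicyclic lactone with C2 and C9 as its bridgeheads.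

Which bonds are new, and which are gone? C9-C7 and C2-C6 are the two new bonds. No bond is gone on the product side.

Where do the multiple bonds stand in the product? C5-C1 rises to a double bond. C9-C5 drops to a single bond, and C1-C2 drops to a single bond. C7-C6, drawn triple in the alkyne, is drawn double in the product.

What does each bridgehead hold? C9 holds the fluorine atom, the carbonyl carbon, C5 and C7. C2 holds its hydrogen atom, the ring oxygen, C1 and C6.

The comparison is of electronic energies in the gas phase; reaction energies are differences between the separate, relaxed molecules of the two sides; the geometries come from B3LYP-D3(BJ)/def2-SVP and stay the same at both levels.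

For this step the calculation gives a reaction energy of -38.7 kcal/mol at B3LYP-D3(BJ)/def2-SVP and of -40.9 kcal/mol at ωB97M-V/def2-TZVP: the reaction energy shifts by -2.2 kcal/mol.

Over 389 counted steps of this class, the shift has its median at -2.1 kcal/mol; -3.2 kcal/mol to -1.2 kcal/mol holds eight of ten; among those counted, this step lies inside that span.

For a further step in this class, the estimate of the reaction energy at ωB97M-V/def2-TZVP is the value at B3LYP-D3(BJ)/def2-SVP less 2.1 kcal/mol, allowing 1.1 kcal/mol, as far as that span reaches from the median; what the margin covers is the shift's spread among the counted steps, not the error of either level.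

Worked on this step, -38.7 kcal/mol less 2.1 kcal/mol makes -40.8 kcal/mol, against -40.9 kcal/mol at ωB97M-V/def2-TZVP; the difference, 0.1 kcal/mol, is inside the margin.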